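`CC[C:3]#[N+:4][N-:6]C.OC[C:2]#[CH:7]>>CC[c:3]1[n:4][n:6](C)[c:2](CO)[cH:7]1`

`CC[C:3]#[N+:4][N-:6]C.CCO[C:2]#[CH:7]>>CCO[c:2]1[n:6](C)[n:4][c:3](CC)[cH:7]1`

Taken from left to right as drawn, each of the two reactions is a 1,3-dipolar cycloaddition of a nitrile imine to an alkyne.

The single change between the two reactions is one group: the hydroxymethyl member carries a hydroxymethyl group on C2, and the ethoxy member carries an ethoxy group there. In both members the left-hand side holds two separate molecules. One is the same nitrile imine in each: an ethyl group on C3, C3 triple-bonded to N4, N4 bonded to N6, and a methyl group on N6, with a positive formal charge on N4 and a negative one on N6. The other is an alkyne, C2 triple-bonded to C7, with a hydrogen on C7. The right-hand side of each member is one molecule with a ring of five atoms: C3, N4, N6, C2 and C7. Two bonds are new on the right-hand side, C3-C7 and N6-C2. The triple bonds C3-N4 and C7-C2 are gone, and each of these atom pairs is joined by a ring bond. The formal charges are gone as well. The changed group stands directly on an atom whose bonds change, on both sides: C2 is an alkyne carbon on the left and the ring carbon between N6 and C7 on the right. The hydroxymethyl group is bonded to C2 through carbon, the ethoxy group through oxygen.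

Either member's reaction energy is a difference between the separate, relaxed molecules of the two sides: right-hand side less left-hand side; the structures of reactants and products were optimised once, at B3LYP-D3(BJ)/def2-SVP, and their harmonic frequencies come from that level too; reaction energies are ranked with their signs, the more negative being the lower, and not ranked at 1.0 kcal/mol or less apart; the four reaction energies are computed at B3LYP-D3(BJ)/def2-SVP for the gas phase; the zero-point-corrected energy of a molecule is its electronic energy together with what its harmonic vibrations hold at absolute zero.

The reaction energies in electronic energy are -114.9 kcal/mol (the hydroxymethyl member) and -118.5 kcal/mol (the ethoxy member); the two differ by 3.6 kcal/mol, with the ethoxy member the lower.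

The hydroxymethyl member has a reaction energy of -108.6 kcal/mol in the zero-point-corrected energy, the ethoxy member one of -112.7 kcal/mol; the two differ by 4.1 kcal/mol, with the ethoxy member the lower.

Run the ethoxy member's reaction forwards and the hydroxymethyl member's backwards, on paper: the energy of that exchange is the ethoxy member's reaction energy less the hydroxymethyl member's.

As the kind of energy changes, the hydroxymethyl member's reaction energy shifts by +6.3 kcal/mol, the ethoxy member's by +5.8 kcal/mol; the difference was -3.6 kcal/mol and becomes -4.1 kcal/mol: a change of 0.5 kcal/mol.

From 199 reactions of this class 190 pairs were formed and counted: a reaction energy shifts by 5.9 kcal/mol in the median, a difference by 0.1 kcal/mol (sizes only); eight in ten differences change by 0.4 kcal/mol at most; of 136 pairs with a lower member in electronic energy, that member is still the lower in the zero-point-corrected energy in 135, the other one in none, and the call is too close in 1; the pairs counted for the class include this pair.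

In the case of one more pair from this class, take the difference in the zero-point-corrected energy to be its value in electronic energy: within 0.4 kcal/mol of that value eight times out of ten; in 135 of the 136 ranked pairs the lower member stays the same; one reaction energy alone shifts by 5.9 kcal/mol in the median, at least double the 0.1 kcal/mol of a difference; whether the harmonic treatment is right in itself, these counts do not say.

For this pair the rule is off by 0.5 kcal/mol, a miss outside the 0.4 kcal/mol that covers eight pairs in ten; the ranking is the same both times: the ethoxy member lies lower in electronic energy and in the zero-point-corrected energy.

How often such an estimate holds was counted on some computed cases of the class; for further cases it may hold less often.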